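The question is what "the barrier" of the step `c1coc(-[c:10]2[c:8]([O:1][CH2:7][CH:9]=[CH2:5])[cH:4][cH:6][cH:12][cH:2]2)c1>>c1coc([C@@:10]2([CH2:5][CH:9]=[CH2:7])[C:8](=[O:1])[CH:4]=[CH:6][CH:12]=[CH:2]2)c1` means and how its number depends on what is quoted. In the reactant, C8 of the benzene ring carries the ether oxygen O1, and the neighbouring ring carbon C10 carries the furan ring. O1 is joined to the methylene end C7 of the allyl group, and C5 is the far end of its double bond. C10-C5 forms and O1-C7 breaks. C8-O1 rises to a double bond, C7-C9 rises to a double bond and C9-C5 drops to a single bond. The product is a cyclohexadienone whose C10 bears both the furan ring and the allyl group.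

The step drawn here, read from left to right, is a Claisen-type [3,3]-sigmatropic rearrangement of an allyl vinyl or allyl aryl ether, sulfide or amine.

From the structures one would expect the benzene ring to begin giving up its stabilization at the saddle point, and the ether oxygen would lose its conjugation with that ring. The forecaster reasoned that the boat arrangement should add a penalty and that the substituent on C10 should add another. The forecaster argued that the gain from the carbonyl and the new carbon-carbon bond should be largely offset by the lost ring stabilization, the lost conjugation and the quaternary centre at C10.

Here the level is ωB97M-V/def2-TZVP//B3LYP-D3(BJ)/def2-SVP in the gas phase, energies are told in electronic energy and a barrier is measured from the reactant at its lowest located minimum, save where something else is named. This step's numbers are for its boat transition state. The calculation gives a barrier of 43.2 kcal/mol in electronic energy above the reactant at its lowest located minimum at ωB97M-V/def2-TZVP//B3LYP-D3(BJ)/def2-SVP in the gas phase. The blind forecast of 38.0 kcal/mol for the barrier in electronic energy above the reactant at its lowest located minimum at ωB97M-V/def2-TZVP//B3LYP-D3(BJ)/def2-SVP in the gas phase proved 5.2 kcal/mol too low.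

Zero-point energy is the vibrational energy that a molecule keeps even at absolute zero. With that term included, the step shows a barrier of 41.0 kcal/mol in electronic energy with zero-point energy above the reactant at its lowest located minimum at ωB97M-V/def2-TZVP//B3LYP-D3(BJ)/def2-SVP in the gas phase. Next comes a barrier of 40.9 kcal/mol in enthalpy above the reactant at its lowest located minimum at ωB97M-V/def2-TZVP//B3LYP-D3(BJ)/def2-SVP in the gas phase. After that stands a barrier of 42.0 kcal/mol in free energy (harmonic, 1 atm) above the reactant at its lowest located minimum at ωB97M-V/def2-TZVP//B3LYP-D3(BJ)/def2-SVP in the gas phase. The other standard state brings a barrier of 42.0 kcal/mol in free energy (harmonic, 1 M) above the reactant at its lowest located minimum at ωB97M-V/def2-TZVP//B3LYP-D3(BJ)/def2-SVP in the gas phase. With the low modes treated differently, the step has a barrier of 41.5 kcal/mol in free energy (low modes after Grimme, 1 atm) above the reactant at its lowest located minimum at ωB97M-V/def2-TZVP//B3LYP-D3(BJ)/def2-SVP in the gas phase. Its companion at the other standard state is a barrier of 41.5 kcal/mol in free energy (low modes after Grimme, 1 M) above the reactant at its lowest located minimum at ωB97M-V/def2-TZVP//B3LYP-D3(BJ)/def2-SVP in the gas phase.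

The choice of method is the next variation. Keeping the structures of the saddle point and of the minima on both sides as B3LYP-D3(BJ)/def2-SVP gave them, the barrier in electronic energy above the reactant at its lowest located minimum in the gas phase is 35.6 kcal/mol at B3LYP-D3(BJ)/def2-SVP, 33.9 kcal/mol at B3LYP-D3(BJ)/6-31G(d), 42.4 kcal/mol at M06-2X/6-311+G(d,p), 38.9 kcal/mol at PBE0-D3(BJ)/def2-TZVP and 43.2 kcal/mol at ωB97M-V/def2-TZVP. Taking the pairs one at a time, from B3LYP-D3(BJ)/def2-SVP to B3LYP-D3(BJ)/6-31G(d)//B3LYP-D3(BJ)/def2-SVP the barrier, counted from the reactant at its lowest located minimum, falls by 1.7 kcal/mol; both barriers are in electronic energy in the gas phase. Next, from B3LYP-D3(BJ)/def2-SVP to M06-2X/6-311+G(d,p)//B3LYP-D3(BJ)/def2-SVP the barrier, counted from the reactant at its lowest located minimum, rises by 6.8 kcal/mol; both barriers are in electronic energy in the gas phase. Then from B3LYP-D3(BJ)/def2-SVP to PBE0-D3(BJ)/def2-TZVP//B3LYP-D3(BJ)/def2-SVP the barrier, counted from the reactant at its lowest located minimum, rises by 3.3 kcal/mol; both barriers are in electronic energy in the gas phase.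

Continuum solvent comes last. Here, going from the gas phase to a conductor-like polarizable continuum model of acetonitrile at B3LYP-D3(BJ)/def2-SVP, in electronic energy, lowers the barrier, counted from the reactant at its lowest located minimum, by 1.1 kcal/mol. In turn, going from the gas phase to the SMD (solvation model based on density) continuum model of acetonitrile at B3LYP-D3(BJ)/def2-SVP, in electronic energy, moves the barrier, counted from the reactant at its lowest located minimum, by 0.0 kcal/mol: the two values count as about the same. Then going from the gas phase to a conductor-like polarizable continuum model of toluene at B3LYP-D3(BJ)/def2-SVP, in electronic energy, moves the barrier, counted from the reactant at its lowest located minimum, by 0.6 kcal/mol: the two values count as about the same. Finally, going from the gas phase to the SMD (solvation model based on density) continuum model of toluene at B3LYP-D3(BJ)/def2-SVP, in electronic energy, moves the barrier, counted from the reactant at its lowest located minimum, by 0.1 kcal/mol: the two values count as about the same.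

The step ends at the dienone. It has a 12.8 kcal/mol reaction energy in electronic energy between the minima at the two ends of the path at ωB97M-V/def2-TZVP//B3LYP-D3(BJ)/def2-SVP in the gas phase. It also has a 15.9 kcal/mol reaction energy in electronic energy between the minima at the two ends of the path at B3LYP-D3(BJ)/def2-SVP in the gas phase. The calculation adds a 13.2 kcal/mol reaction energy in electronic energy between the reactant and the product, each at its lowest located minimum at ωB97M-V/def2-TZVP//B3LYP-D3(BJ)/def2-SVP in the gas phase. The blind forecast of 3.0 kcal/mol for the reaction energy in electronic energy between the reactant and the product, each at its lowest located minimum at ωB97M-V/def2-TZVP//B3LYP-D3(BJ)/def2-SVP in the gas phase proved 10.2 kcal/mol too low.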